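`C[C@H:4]1[CH:6]=[C:1](C=O)[CH2:2][C:5]1=[O:3]>>C/[CH:4]=[CH:6]/[C:1](C=O)=[CH2:2].[C-:5]#[O+:3]`

`COC(=O)C[C:1]1=[CH:6][C@@H:4](C)[C:5](=[O:3])[CH2:2]1>>COC(=O)C[C:1](/[CH:6]=[CH:4]/C)=[CH2:2].[C-:5]#[O+:3]`

The two reactions drawn here belong to one class: read from left to right, each is a cheletropic loss of carbon monoxide from a cyclic ketone to a diene.

One group is different between the two structures: the formyl member carries a formyl group on C1, and the (methoxycarbonyl)methyl member carries a (methoxycarbonyl)methyl group on that same atom. Each starting molecule is a ketone built on a five-membered ring with one double bond in the ring. Start at the carbonyl carbon C5, with its oxygen O3, and walk round the ring: C4 bears a methyl group and a hydrogen, then come C6 and C1, which share the ring double bond, then the methylene carbon C2, which is bonded to C5. In both reactions the same two bonds break, C4-C5 and C2-C5, and the carbonyl carbon leaves the ring with O3. C6-C1 drops to a single bond, C4-C6 rises to a double bond, C1-C2 rises to a double bond, and C5-O3 rises to a triple bond. The changed group stands on C1, which is next to C2, one end of the broken C2-C5 bond. The products are carbon monoxide and an open-chain diene running C4, C6, C1, C2, with the methyl group on C4, the changed group on C1 and a methylene end at C2.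

At 1.0 kcal/mol or less a gap counts as too close to call; one set of geometries, from B3LYP-D3(BJ)/def2-SVP, serves both kinds of energy, and the harmonic frequencies come from there too; the numbers compared are barriers at B3LYP-D3(BJ)/def2-SVP in the gas phase; the two barriers have the same kind of zero: the reactant at its lowest located minimum; a free energy here means 298.15 K and an ideal gas at 1 atm for every molecule.

In electronic energy the calculation gives 49.6 kcal/mol for the formyl member and 51.0 kcal/mol for the (methoxycarbonyl)methyl member; the gap is 1.4 kcal/mol, and the lower barrier is the formyl member's.

In free energy the barrier is 46.1 kcal/mol for the formyl member and 48.9 kcal/mol for the (methoxycarbonyl)methyl member; between the two lies a gap of 2.8 kcal/mol, the formyl member being the lower.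

Between electronic energy and free energy the two barriers move by -3.5 kcal/mol (the formyl member) and -2.1 kcal/mol (the (methoxycarbonyl)methyl member); taken as the (methoxycarbonyl)methyl member's barrier less the formyl member's, the gap is +1.4 kcal/mol in electronic energy and +2.8 kcal/mol in free energy, a move of 1.4 kcal/mol.

For the 320 pairs counted in this class, which 264 reactions make up, barriers move by 3.0 kcal/mol in the median, gaps by 0.3 kcal/mol, each taken without its sign; in eight of ten pairs the gap moves by 0.8 kcal/mol at most; the order that is called in electronic energy, in 131 pairs, stands in free energy in 111, is turned round in none and is too close to call in 20; this pair is one of those counted.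

With a further pair of the class in view, what the gap is in electronic energy serves as the estimate in free energy, and eight of ten stay within 0.8 kcal/mol of that; a barrier by itself moves by 3.0 kcal/mol in the median, at least twice as far as a gap (0.3 kcal/mol); none of these numbers says how accurate the harmonic treatment is.

This pair's gap moves by 1.4 kcal/mol, beyond the allowance of 0.8 kcal/mol; the formyl member has the lower barrier in electronic energy and in free energy alike: the order holds.

How often such an estimate holds was counted on some computed cases of the class; for further cases it may hold less often.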